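The question: how high is the barrier of the step `O=C(C(F)(F)F)/[CH:9]=[CH:4]/[CH2:3][O:2][C:5](C(Cl)(Cl)Cl)=[NH:8]>>O=C(C(F)(F)F)[C@H:9]([NH:8][C:5](C(Cl)(Cl)Cl)=[O:2])[CH:4]=[CH2:3]`, and what does "the barrier" mean for it? C9 carries the trifluoroacetyl group and shares a double bond with C4. C3 is a methylene joined to O2. C5 stands between O2 and N8, carries the trichloromethyl group and is double-bonded to N8. Reading the two sides, N8-C9 forms and O2-C3 breaks. C5-O2 rises to a double bond, C3-C4 rises to a double bond, N8-C5 drops to a single bond and C4-C9 drops to a single bond. As drawn, from left to right, this step is a [3,3]-sigmatropic rearrangement of an allylic imidate to an amide (the Overman type). At the transition state the reacting atoms form a ring of six atoms, in a chair shape.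

The forecaster reasoned that the trifluoroacetyl group would make C9 electron-poor, which is probably mistaken, since the electron-poor end of an enone's alkene is the β carbon, here C4. It reasoned that the polarization it had assumed should bring the barrier under that of an unsubstituted allylic imidate. The forecaster thought that the new amide carbonyl would supply a large driving force. It reasoned that the conjugation of the alkene with the ketone would be lost in the product, and that this loss would eat into that force. The forecaster concluded that the barrier would sit somewhat below the usual one, and that the reaction would be clearly downhill, though less so than for a plain imidate.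

What follows is electronic energy at ωB97M-V/def2-TZVP on geometries from B3LYP-D3(BJ)/def2-SVP in the gas phase, with each barrier counted from the reactant at its lowest located minimum, wherever nothing else is named. The calculation arrives at a barrier that comes to 41.1 kcal/mol above the reactant at its lowest located minimum, in electronic energy at ωB97M-V/def2-TZVP//B3LYP-D3(BJ)/def2-SVP in the gas phase. The blind forecast of 26.0 kcal/mol for the barrier in electronic energy above the reactant at its lowest located minimum at ωB97M-V/def2-TZVP//B3LYP-D3(BJ)/def2-SVP in the gas phase lies 15.1 kcal/mol under the calculated value.

That is one number among several for the same saddle point. Going through the kinds of energy, the first stop is a barrier that comes to 39.9 kcal/mol above the reactant at its lowest located minimum, in electronic energy with zero-point energy at ωB97M-V/def2-TZVP//B3LYP-D3(BJ)/def2-SVP in the gas phase. The second stop is a barrier that comes to 39.4 kcal/mol above the reactant at its lowest located minimum, in enthalpy at ωB97M-V/def2-TZVP//B3LYP-D3(BJ)/def2-SVP in the gas phase. The third stop is a barrier that comes to 42.2 kcal/mol above the reactant at its lowest located minimum, in free energy (harmonic, 1 atm) at ωB97M-V/def2-TZVP//B3LYP-D3(BJ)/def2-SVP in the gas phase. The treatment of low modes after Grimme places the entropy of each vibration between that of a harmonic oscillator and that of a free rotor, closer to the rotor the softer the vibration, while zero-point energy and enthalpy stay harmonic. The fourth stop, with that treatment, is a barrier that comes to 41.2 kcal/mol above the reactant at its lowest located minimum, in free energy (low modes after Grimme, 1 atm) at ωB97M-V/def2-TZVP//B3LYP-D3(BJ)/def2-SVP in the gas phase. The standard state closes the list, and the harmonic treatment there has a barrier that comes to 42.2 kcal/mol above the reactant at its lowest located minimum, in free energy (harmonic, 1 M) at ωB97M-V/def2-TZVP//B3LYP-D3(BJ)/def2-SVP in the gas phase. The low-mode treatment there has a barrier that comes to 41.2 kcal/mol above the reactant at its lowest located minimum, in free energy (low modes after Grimme, 1 M) at ωB97M-V/def2-TZVP//B3LYP-D3(BJ)/def2-SVP in the gas phase.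

Where the step leads is the last question. The path ends at a reaction energy that comes to -11.8 kcal/mol between the minima at the two ends of the path, in electronic energy at ωB97M-V/def2-TZVP//B3LYP-D3(BJ)/def2-SVP in the gas phase. The geometry method itself gives a reaction energy that comes to -13.8 kcal/mol between the minima at the two ends of the path, in electronic energy at B3LYP-D3(BJ)/def2-SVP in the gas phase. The step also has a reaction energy that comes to -12.2 kcal/mol between the reactant and the product, each at its lowest located minimum, in electronic energy at ωB97M-V/def2-TZVP//B3LYP-D3(BJ)/def2-SVP in the gas phase. The blind forecast of -14.0 kcal/mol for the reaction energy in electronic energy between the reactant and the product, each at its lowest located minimum at ωB97M-V/def2-TZVP//B3LYP-D3(BJ)/def2-SVP in the gas phase lies 1.8 kcal/mol under the calculated value and counts as a hit.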